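How close can someone come to this step's barrier and transition state from the structures alone?

Start with what the forecaster had in front of it. It could see the structures, the bonds that change, the level, the medium and what was asked; it could see no number of the calculation. The step as drawn is `CC(C)(C)[C:4]1=[C:6](C)[CH2:8][S@:5](=O)[O:2][CH2:9]1>>CC(C)(C)[C:4]([C:6](C)=[CH2:8])=[CH2:9].O=[S:5]=[O:2]`. As drawn, from left to right, this step is a retro-hetero-Diels-Alder loss of sulfur dioxide from a sultine to a diene.

Let us read the reactant the way the forecaster could. Its six-membered ring runs C4, C6, C8, S5, O2, C9 and back to C4. C4 and C6 share the ring double bond. C4 carries the tert-butyl group and C6 carries the methyl group. S5 also carries an oxygen outside the ring. Two bonds break, C8-S5 and C9-O2. C8-C6 and C4-C9 each rise to a double bond, C6-C4 drops to a single bond, and O2-S5 gains double-bond character.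

Now follow the reasoning. The forecaster reasoned that the tert-butyl group and the methyl group would press on each other across the ring double bond. It expected that pressure to ease with the opening of the ring, and it reasoned that the barrier should be lower than for an unsubstituted ring. The forecaster pictured the carbon-sulfur bond as long and weak. It expected C8-S5 to stand at a greater distance than C9-O2 at the transition state. The forecaster reasoned that the step would be only mildly endothermic, so it expected a central transition state.

With those expectations written down, we can open the calculation and take one question at a time. Here the level is ωB97M-V/def2-TZVP//B3LYP-D3(BJ)/def2-SVP in the gas phase, energies are told in electronic energy and a barrier is measured from the reactant at its lowest located minimum, save where something else is named. The path runs in one stage, and the transition state carries a single imaginary frequency of 352i cm-1. The reacting atoms form a ring of six atoms there, on an endo path.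

How high is the climb? The calculation arrives at a 23.2 kcal/mol barrier at ωB97M-V/def2-TZVP//B3LYP-D3(BJ)/def2-SVP in the gas phase, in electronic energy, above the reactant at its lowest located minimum. The blind forecast of 22.0 kcal/mol for the barrier in electronic energy above the reactant at its lowest located minimum at ωB97M-V/def2-TZVP//B3LYP-D3(BJ)/def2-SVP in the gas phase came out 1.2 kcal/mol too low, which counts as a hit. The step as a whole carries a 7.1 kcal/mol reaction energy at ωB97M-V/def2-TZVP//B3LYP-D3(BJ)/def2-SVP in the gas phase, in electronic energy, between the separate, relaxed molecules of the two sides.

Next, the carbon-sulfur bond. The path takes us from C8-S5 at 1.88 Å at the reactant end of the path to C8-S5 at 2.23 Å at the transition state. The forecast of 2.48 Å for C8-S5 came out 0.25 Å too long.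

The carbon-oxygen bond comes next. The same path takes us from C9-O2 at 1.45 Å at the reactant end of the path to C9-O2 at 2.00 Å at the transition state. The forecast of 2.10 Å for C9-O2 came out 0.10 Å too long, which counts as a hit.

What moves in the saddle-point vibration? C8-S5 makes up 25% of the stretching of the two breaking bonds in the imaginary mode, and C9-O2 makes up 75% of the stretching of the two breaking bonds in the imaginary mode.

Lengths are one measure, and bond orders are another. By bond order is meant the Wiberg bond order in the IAO basis, by charge the IAO charge, at B3LYP-D3(BJ)/def2-SVP. For the two breaking bonds the calculation has C8-S5 with a bond order of 0.43 at the transition state and C9-O2 with a bond order of 0.38. The carbon chain of the ring shows C8-C6 with a bond order of 1.35, C4-C9 with a bond order of 1.43 and C6-C4 with a bond order of 1.38. Beside them stands O2-S5 with a bond order of 1.11.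

How far has the step come at that point? C8-S5 has made 50% of its change in bond order, and C9-O2 has made 59% of its change in bond order. On average the two breaking bonds stand at 55% of their change in bond order, with a synchronicity of 0.93 at the transition state. The blind forecast that the transition state would be central holds: this is a central transition state.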